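Let us start with what sits on the reacting atoms, and you can read it straight from the drawing: `Fc1cc(F)cc(/[CH:1]=[CH:7]\[CH2:8][O:5][C:2](C(F)(F)F)=[NH:9])c1>>Fc1cc(F)cc([C@@H:1]([NH:9][C:2](C(F)(F)F)=[O:5])[CH:7]=[CH2:8])c1`. The step drawn here, read from left to right, is a [3,3]-sigmatropic rearrangement of an allylic imidate to an amide (the Overman type). What do you see on the left? The imidate carbon C2 carries a trifluoromethyl group, and N9, doubly bonded to it, carries one hydrogen. O5 links C2 to the methylene carbon C8, and C8 is attached to C7, which is doubly bonded to C1. And what sits on C1? One hydrogen and a benzene ring with two fluorine atoms, each meta to the ring carbon attached to C1. That ring and C8 stand cis across the double bond. On the right you have an amide, and its nitrogen carries a carbon with a vinyl group and the fluorinated ring. Which bonds are new, and which are gone? N9-C1 forms, joining the nitrogen to the carbon that bears the ring, and O5-C8 breaks, parting the oxygen from the methylene carbon. Which bonds change between double and single? C2-O5 rises to a double bond and N9-C2 drops to a single bond. At the other end of the chain, C8-C7 rises to a double bond and C7-C1 drops to a single bond. What does C1 look like now? It carries a hydrogen, the ring, N9 and C7, four different partners, and the drawing gives it one definite configuration. And C8? It is the methylene end of the vinyl group, with two hydrogens.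

Each reaction energy is taken between the reactant and the product, each at its lowest located minimum; the comparison is of electronic energies in the gas phase; the geometries come from B3LYP-D3(BJ)/def2-SVP and stay the same at both levels. This step's reaction energy is -15.8 kcal/mol at B3LYP-D3(BJ)/def2-SVP and -15.1 kcal/mol at ωB97M-V/def2-TZVP: a shift of +0.7 kcal/mol. In this class, with 279 steps counted, the median shift is +2.6 kcal/mol and eight of ten fall between +0.6 kcal/mol and +4.7 kcal/mol; among those counted, this step lies inside that span. For a further step of this class, add 2.6 kcal/mol to the value at B3LYP-D3(BJ)/def2-SVP, and the result estimates that step's reaction energy at ωB97M-V/def2-TZVP, with a margin of 2.1 kcal/mol, that span's farthest reach from its median; such a margin covers the move from one level to the other and says nothing of the error left at the second. For this step the rule yields -15.8 kcal/mol plus 2.6 kcal/mol, that is -13.2 kcal/mol, against -15.1 kcal/mol at ωB97M-V/def2-TZVP; the difference, 1.9 kcal/mol, is inside the margin.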